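Which bonds have to be made and broken in `[CH:4]#[N+:2][NH-:1].CC(C)(C)OC(=O)[CH:7]=[CH2:9]>>CC(C)(C)OC(=O)[C@H:7]1[CH:4]=[N:2][NH:1][CH2:9]1`? As drawn, from left to right, this step is a 1,3-dipolar cycloaddition of a nitrile imine to an alkene.

You have two bonds to make: C4-C7 and N1-C9. And what do you have to break? None of the drawn bonds is lost altogether. C7-C9 drops to a single bond, and C4-N2, drawn triple on the left, is drawn double on the right.

Now look at what carries those bonds. Take the left-hand molecule, `[CH:4]#[N+:2][NH-:1]`. It is a chain of three heavy atoms. C4 at one end carries one hydrogen and no other group. N2 in the middle carries the formal positive charge. N1 at the other end carries one hydrogen and the formal negative charge.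

What about the alkene, `CC(C)(C)OC(=O)[CH:7]=[CH2:9]`? Its double bond joins C7 and C9. C9 is a methylene end with nothing on it but its two hydrogens. C7 carries one hydrogen and the tert-butyl ester group, attached through the carbonyl carbon.

Which end meets which? You can read that off the labels: C4 joins C7, the carbon with the ester group, and N1 joins the methylene end C9.

So what is new in the product, `CC(C)(C)OC(=O)[C@H:7]1[CH:4]=[N:2][NH:1][CH2:9]1`? You now have a ring of five atoms: C7, C4, N2, N1 and C9. Both formal charges are gone. C7 bears its hydrogen and the ester group between two ring neighbours, C4 bears its hydrogen, C9 is a ring methylene, and N1 bears its hydrogen with C9 as its new neighbour.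

Barriers from the complex of the two partners, in electronic energy, in the gas phase, on geometries optimised at B3LYP-D3(BJ)/def2-SVP. The two molecules first bind to a complex that lies 8.9 kcal/mol below them at B3LYP-D3(BJ)/def2-SVP; from the separated molecules the saddle point stands at 0.4 kcal/mol: the barriers here count from the complex, where the climb starts. One caution: in a basis of this size each partner borrows the other's basis functions once the two are close, which lowers the complex and the transition state by a few kcal/mol against the separated molecules (basis-set superposition).

9.3 kcal/mol at B3LYP-D3(BJ)/def2-SVP, 9.6 kcal/mol at ωB97M-V/def2-TZVP: this step's barrier moves by +0.3 kcal/mol between the two. Eight of ten of the 285 steps of its class computed alike show a move between +0.5 kcal/mol and +3.1 kcal/mol, with a median of +1.8 kcal/mol: this step lies under the lower end of that span. For a next step of this class computed alike: add the class's median to the barrier at B3LYP-D3(BJ)/def2-SVP and allow for 1.3 kcal/mol: in eight of ten or more of these steps the sum lay that near the barrier at ωB97M-V/def2-TZVP. For this step the sum is 11.1 kcal/mol and the barrier at ωB97M-V/def2-TZVP 9.6 kcal/mol: 1.5 kcal/mol apart, outside the allowance; without the median added the miss is 0.3 kcal/mol; this step is one of the 285 steps counted.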